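What is on the page, before any energy? The step as drawn is `C[C:8](C)=[N+:7](C1CC1)[B-:2](F)(F)[CH2:6][CH:1]=[CH2:5]>>C[C:8](C)([CH2:5][CH:1]=[CH2:6])[N:7](C1CC1)[B:2](F)F`. Boron B2 carries two fluorines and the allyl group, held through its methylene end C6, and it is bonded to N7. The formal positive charge stands on N7 and the formal negative charge on B2. N7 also holds a cyclopropyl group and is double-bonded to C8, and C8 carries two methyl groups. The allyl chain runs from C6 through C1 to the terminal C5.

What has to change? C5-C8 forms and C6-B2 breaks. C1-C6 rises to a double bond, C5-C1 drops to a single bond, and N7-C8 drops to a single bond. The step drawn here, read from left to right, is a transfer of the allyl group from boron to the imine carbon within the adduct of an allylborane with an imine, over a ring of six, giving an aminoborane. At the saddle point, the calculation has the six reacting atoms of that ring in a boat.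

Three things stay open before a barrier can mean anything. From which minimum is it counted? Which level of theory gives it? What does the medium do to it?

Unless the sentence names something else, read every energy as electronic energy at ωB97M-V/def2-TZVP on geometries from B3LYP-D3(BJ)/def2-SVP in the gas phase and every barrier as measured from the reactant at its lowest located minimum. How high, then, is the saddle point? The calculation places the step at a barrier that comes to 21.3 kcal/mol in electronic energy above the reactant at its lowest located minimum at ωB97M-V/def2-TZVP//B3LYP-D3(BJ)/def2-SVP in the gas phase. The path has a reactant end of its own, and a careful count asks from there as well. Counted that way, the step has a barrier that comes to 19.4 kcal/mol in electronic energy above the minimum at the reactant end of the path at ωB97M-V/def2-TZVP//B3LYP-D3(BJ)/def2-SVP in the gas phase.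

Does the number survive a change of level on the same geometries? One set of structures, the saddle point and the minima on both sides as optimised at B3LYP-D3(BJ)/def2-SVP, gives a barrier in electronic energy above the reactant at its lowest located minimum in the gas phase of 16.9 kcal/mol at B3LYP-D3(BJ)/def2-SVP, 19.9 kcal/mol at M06-2X/6-311+G(d,p), 17.1 kcal/mol at PBE0-D3(BJ)/def2-TZVP, 20.3 kcal/mol at ωB97X-D/def2-SVP and 21.3 kcal/mol at ωB97M-V/def2-TZVP. What does each shift amount to, against the level that made the geometries? Going from B3LYP-D3(BJ)/def2-SVP to M06-2X/6-311+G(d,p)//B3LYP-D3(BJ)/def2-SVP, in electronic energy in the gas phase, raises the barrier, counted from the reactant at its lowest located minimum, by 3.0 kcal/mol. In the same comparison, going from B3LYP-D3(BJ)/def2-SVP to PBE0-D3(BJ)/def2-TZVP//B3LYP-D3(BJ)/def2-SVP, in electronic energy in the gas phase, moves the barrier, counted from the reactant at its lowest located minimum, by 0.2 kcal/mol: the two values count as about the same. Last in that comparison, going from B3LYP-D3(BJ)/def2-SVP to ωB97X-D/def2-SVP//B3LYP-D3(BJ)/def2-SVP, in electronic energy in the gas phase, raises the barrier, counted from the reactant at its lowest located minimum, by 3.4 kcal/mol.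

Two solvents, each in two models, remain to be asked about: what happens to the count when a continuum replaces the gas phase? At B3LYP-D3(BJ)/def2-SVP, in electronic energy, a conductor-like polarizable continuum model of toluene in place of the gas phase raises the barrier, counted from the reactant at its lowest located minimum, by 2.1 kcal/mol. Beside it, at B3LYP-D3(BJ)/def2-SVP, in electronic energy, the SMD (solvation model based on density) continuum model of toluene in place of the gas phase raises the barrier, counted from the reactant at its lowest located minimum, by 2.2 kcal/mol. For the other solvent, at B3LYP-D3(BJ)/def2-SVP, in electronic energy, a conductor-like polarizable continuum model of acetonitrile in place of the gas phase raises the barrier, counted from the reactant at its lowest located minimum, by 3.7 kcal/mol. In its second model, at B3LYP-D3(BJ)/def2-SVP, in electronic energy, the SMD (solvation model based on density) continuum model of acetonitrile in place of the gas phase raises the barrier, counted from the reactant at its lowest located minimum, by 4.3 kcal/mol.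

Where does the step lead, once C5-C8 stands? The step has a reaction energy of -17.3 kcal/mol in electronic energy between the minima at the two ends of the path at B3LYP-D3(BJ)/def2-SVP in the gas phase. The same step has a reaction energy of -18.6 kcal/mol in electronic energy between the minima at the two ends of the path at ωB97M-V/def2-TZVP//B3LYP-D3(BJ)/def2-SVP in the gas phase.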